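Let's read the structures as drawn, and you follow the labels: `CC(=O)c1ccc([C:7](=[O:5])/[CH:9]=[C:1](/C)[O:8][SiH3:2])cc1>>CC(=O)c1ccc(/[C:7]([O:5][SiH3:2])=[CH:9]/[C:1](C)=[O:8])cc1`. On the left, where is the silyl group? It sits on O8, and O8 sits on C1, which also carries a methyl group. C1 is joined by a double bond to C9, which carries one hydrogen, and C9 is joined to C7. C7 holds the carbonyl oxygen O5 and a benzene ring, and that ring has an acetyl group at the para position. What must change to reach the right side? O5-Si2 forms and O8-Si2 breaks. C7-C9 rises to a double bond, C1-O8 rises to a double bond, O5-C7 drops to a single bond, and C9-C1 drops to a single bond. The step drawn here, read from left to right, is a 1,5-shift of a silyl group between the two oxygens of a silyl enol ether of a 1,3-dicarbonyl compound.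

Where do the geometries come from? The saddle point and the minima on both sides were optimised at B3LYP-D3(BJ)/def2-SVP, and each further level you meet here is a single point on those geometries. Two questions stand open: how high is the barrier, and how far does its number differ from level to level? The level is B3LYP-D3(BJ)/def2-SVP in the gas phase and the energies are given in electronic energy, unless something else is named; a barrier is counted from the reactant at its lowest located minimum. The calculation gives a 4.5 kcal/mol barrier in electronic energy above the reactant at its lowest located minimum at B3LYP-D3(BJ)/def2-SVP in the gas phase. For the step as a whole you have a 0.3 kcal/mol reaction energy in electronic energy between the separate, relaxed molecules of the two sides at B3LYP-D3(BJ)/def2-SVP in the gas phase.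

Now keep every geometry in place and take the single points one by one. What comes out of M06-2X/6-31G(d)? You get a 4.2 kcal/mol barrier in electronic energy above the reactant at its lowest located minimum at M06-2X/6-31G(d)//B3LYP-D3(BJ)/def2-SVP in the gas phase. Beside it stands a 0.1 kcal/mol reaction energy in electronic energy between the separate, relaxed molecules of the two sides at M06-2X/6-31G(d)//B3LYP-D3(BJ)/def2-SVP in the gas phase. Set against B3LYP-D3(BJ)/def2-SVP, M06-2X/6-31G(d)//B3LYP-D3(BJ)/def2-SVP moves the barrier, counted from the reactant at its lowest located minimum, by 0.3 kcal/mol, which counts as about the same, both in electronic energy in the gas phase.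

What about PBE0-D3(BJ)/def2-SVP? Here you have a 3.4 kcal/mol barrier in electronic energy above the reactant at its lowest located minimum at PBE0-D3(BJ)/def2-SVP//B3LYP-D3(BJ)/def2-SVP in the gas phase. The step as a whole comes to a 0.3 kcal/mol reaction energy in electronic energy between the separate, relaxed molecules of the two sides at PBE0-D3(BJ)/def2-SVP//B3LYP-D3(BJ)/def2-SVP in the gas phase. Set against B3LYP-D3(BJ)/def2-SVP, PBE0-D3(BJ)/def2-SVP//B3LYP-D3(BJ)/def2-SVP lowers the barrier, counted from the reactant at its lowest located minimum, by 1.1 kcal/mol, both in electronic energy in the gas phase.

And ωB97X-D/def2-TZVP, the remaining one? You find a 4.9 kcal/mol barrier in electronic energy above the reactant at its lowest located minimum at ωB97X-D/def2-TZVP//B3LYP-D3(BJ)/def2-SVP in the gas phase. With it goes a 0.1 kcal/mol reaction energy in electronic energy between the separate, relaxed molecules of the two sides at ωB97X-D/def2-TZVP//B3LYP-D3(BJ)/def2-SVP in the gas phase. Set against B3LYP-D3(BJ)/def2-SVP, ωB97X-D/def2-TZVP//B3LYP-D3(BJ)/def2-SVP moves the barrier, counted from the reactant at its lowest located minimum, by 0.4 kcal/mol, which counts as about the same, both in electronic energy in the gas phase.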